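`Cl[C:2]#[N+:8][O-:3].COC[C:4](C(=O)OC)=[CH2:5]`

What happens to this ring-forming reaction when the hydrogen on C2 is replaced by a chloro group?

Let us start with what both reactions share. The alkene partner is `[CH2:5]=[C:4](COC)C(=O)OC` in each case, with its methylene end C5 and its substituted carbon C4, which carries the ester group and the methoxymethyl group. The other partner is a three-atom unit of C2, N8 and O3. In both reactions C2-C5 forms and O3-C4 forms, C5-C4 drops to a single bond, C2-N8 drops to a double bond, and a ring of five atoms closes, made of O3, N8, C2, C5 and C4.

One group differs: `[O-:3][N+:8]#[C:2]Cl` has a chloro group on C2, and `[CH:2]#[N+:8][O-:3]` has a hydrogen there. Call them the chloro member and the hydrogen member. The group sits directly on a reacting atom, the carbon at which C2-C5 forms. What does it do to the barrier? What does the transition state of each member look like, and where does each reaction end?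

What follows is electronic energy at ωB97M-V/def2-TZVP on geometries from B3LYP-D3(BJ)/def2-SVP in the gas phase wherever nothing else is named, with each barrier counted from the separated molecules. For the barrier, going from the hydrogen member to the chloro member lowers the barrier in electronic energy above the separated molecules at ωB97M-V/def2-TZVP//B3LYP-D3(BJ)/def2-SVP in the gas phase by 5.1 kcal/mol, from 12.1 kcal/mol to 7.0 kcal/mol.

Now to the transition state of each member. By bond order is meant the Wiberg bond order in the IAO basis, at B3LYP-D3(BJ)/def2-SVP. The changed carbon is C2. The bond to take up next is C2-C5. In the optimised structures, C2-C5 at the transition state of the hydrogen member, 2.17 Å, is shorter than that bond at the transition state of the chloro member, 2.28 Å. The other forming bond is O3-C4. The calculation shows O3-C4 at 2.50 Å at the transition state of the chloro member, and O3-C4 at 2.47 Å at the transition state of the hydrogen member.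

How far have the two bonds come? The two forming bonds have made 19% of their change in bond order on average at the transition state of the chloro member, and the two forming bonds have made 24% of their change in bond order on average at the transition state of the hydrogen member. The transition state is early in both members.

How evenly do they change? The synchronicity at the transition state of the hydrogen member, 0.72, and that at the transition state of the chloro member, 0.76, are about the same.

Where does each step end? The reaction energy in electronic energy between the separate, relaxed molecules of the two sides at ωB97M-V/def2-TZVP//B3LYP-D3(BJ)/def2-SVP in the gas phase for the hydrogen member, -48.6 kcal/mol, is higher than that for the chloro member, -60.3 kcal/mol.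

A second pair of barriers is worth a look: the barrier in electronic energy above the separated molecules at B3LYP-D3(BJ)/def2-SVP in the gas phase for the hydrogen member, 7.3 kcal/mol, is higher than that for the chloro member, 2.2 kcal/mol.

How does the barrier go with the C2-C5 distance at the transition state?

In this pair the lower barrier in electronic energy above the separated molecules at ωB97M-V/def2-TZVP//B3LYP-D3(BJ)/def2-SVP in the gas phase goes with the longer C2-C5 distance at the transition state.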